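`COC[C@@H:4]1[CH:9]=[CH:8][CH2:5][O:3][S@:6]1=O>>COC/[CH:4]=[CH:9]/[CH:8]=[CH2:5].O=[S:6]=[O:3]`

`O=[S@@:6]1[O:3][CH2:5][CH:8]=[CH:9][C@H:4]1c1ccccc1F>>O=[S:6]=[O:3].Fc1ccccc1/[CH:4]=[CH:9]/[CH:8]=[CH2:5]`

Read from left to right, both reactions drawn here are of one class: each is a retro-hetero-Diels-Alder loss of sulfur dioxide from a sultine to a diene.

The single change between the two structures is the group on C4: a methoxymethyl group in the methoxymethyl member, a 2-fluorophenyl group in the 2-fluorophenyl member, with the fluorine on the ring carbon next to the point of attachment. The rest of each reactant is a six-membered ring of C4, C9, C8, C5, O3 and S6. S6 carries a second oxygen, doubly bonded and outside the ring, and is joined to C4 on one side and to O3 on the other. O3 leads to the methylene carbon C5, C5 is bonded to C8, a double bond links C8 to C9, and C9 closes the ring at C4. In both members two bonds break, C4-S6 and C5-O3, and none forms. In the same step, C4-C9 rises to a double bond, C8-C5 rises to a double bond, C9-C8 drops to a single bond and O3-S6 rises to a double bond. The varied group sits directly on a reacting atom, C4, which gives up its bond to sulfur. The products are sulfur dioxide, built from S6, O3 and the outer oxygen, and an open-chain diene running C4, C9, C8, C5, with the varied group on the C4 end and a terminal methylene at C5.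

The two barriers have the same kind of zero: the reactant at its lowest located minimum; every barrier below is computed at B3LYP-D3(BJ)/def2-SVP in the gas phase; both kinds of energy are computed on one set of geometries, optimised at B3LYP-D3(BJ)/def2-SVP, with the harmonic frequencies from there; two barriers that lie 1.0 kcal/mol or less apart count as too close to call; the free energies are for 298.15 K, each molecule taken as an ideal gas at 1 atm. The methoxymethyl member comes to a barrier of 20.7 kcal/mol in electronic energy, the 2-fluorophenyl member to one of 18.3 kcal/mol, a gap of 2.4 kcal/mol with the 2-fluorophenyl member as the lower. In free energy, the methoxymethyl member has a barrier of 18.4 kcal/mol and the 2-fluorophenyl member one of 16.4 kcal/mol: the 2-fluorophenyl member has the lower barrier, by 2.0 kcal/mol. The barriers move by -2.3 kcal/mol for the methoxymethyl member and by -1.9 kcal/mol for the 2-fluorophenyl member between electronic energy and free energy; with its sign, as the 2-fluorophenyl member's barrier less the methoxymethyl member's, the gap reads -2.4 kcal/mol and then -2.0 kcal/mol: a move of 0.4 kcal/mol. Over 289 counted pairs, made of 249 reactions of this class, the sizes of the moves have these medians: 1.9 kcal/mol for a barrier, 0.3 kcal/mol for a gap; for eight of ten gaps the move is 0.6 kcal/mol or less; 148 of the pairs have a gap that is called in electronic energy: in free energy the order is kept in 138 of these, turned round in none and too close to call in 10; this pair is among those counted. Should a further pair of this class come up, the gap in free energy is usually found within 0.6 kcal/mol of the gap in electronic energy; the barriers themselves move at least twice as far: 1.9 kcal/mol in the median against 0.3 kcal/mol; the 0.6 kcal/mol comes from the spread of the gaps' moves and says nothing of the error of the harmonic treatment. For this pair the gap's move is 0.4 kcal/mol: within the 0.6 kcal/mol that covers eight cases of ten; the order of the two holds, with the 2-fluorophenyl member the lower in electronic energy as in free energy.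

How often such an estimate holds was counted on some computed cases of the class; for further cases it may hold less often.

Outside that comparison, on the same geometries, the more reliable ωB97M-V/def2-TZVP gives electronic barriers of 25.9 kcal/mol for the methoxymethyl member and 26.7 kcal/mol for the 2-fluorophenyl member. By those values the two barriers are too close to rank. In free energy, by the same corrections as above, they become 23.6 kcal/mol for the methoxymethyl member and 24.8 kcal/mol for the 2-fluorophenyl member, so there the methoxymethyl member has the lower barrier, the reverse of the order found above.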